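`Fc1cccc([N:4]=[N+:2]=[N-:3])c1.C/[CH:7]=[CH:6]\CC#N`

What changes in this azide-alkene cycloaddition when the group on N4 is a trimethylsilyl group in place of a 3-fluorophenyl group?

Let us begin with what the drawing tells us. The 3-fluorophenyl member is `Fc1cccc([N:4]=[N+:2]=[N-:3])c1.C/[CH:7]=[CH:6]\CC#N>>C[C@@H:7]1[N:4](c2cccc(F)c2)[N:2]=[N:3][C@@H:6]1CC#N`. The aryl ring sits on N4, N2 is the middle nitrogen, and N3 is the free end of the azide. In the alkene `C/[CH:7]=[CH:6]\CC#N`, C7 carries a methyl group and C6 carries a cyanomethyl group. The other member uses the same alkene with the azide `C[Si](C)(C)[N:4]=[N+:2]=[N-:3]`, where a trimethylsilyl group stands on N4. Two bonds form, N4-C7 and N3-C6, and the product has a ring of five atoms. The varied group sits directly on N4, one of the atoms that receives a new bond.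

The forecaster reasoned that the fluorine would draw electron density from the ring and make the azide more electrophilic toward an ordinary alkene. It expected the nitrogen on silicon to be electron-rich and the frontier orbitals of that azide to be less well matched to the alkene. The forecaster thought the trimethylsilyl group would offer no conjugative help at the transition state. The forecaster concluded that the 3-fluorophenyl member would have the lower barrier, and it guessed a size for the gap.

Unless something else is named, an energy here is an electronic energy at ωB97M-V/def2-TZVP on geometries from B3LYP-D3(BJ)/def2-SVP in the gas phase and a barrier is counted from the separated molecules. The blind forecast that the 3-fluorophenyl member would have the lower barrier holds: the barrier in electronic energy above the separated molecules at ωB97M-V/def2-TZVP//B3LYP-D3(BJ)/def2-SVP in the gas phase for the 3-fluorophenyl member, 17.7 kcal/mol, is lower than that for the trimethylsilyl member, 21.6 kcal/mol. For the size of the gap, the blind forecast of 2.0 kcal/mol for the gap by which the 3-fluorophenyl member would lie below the other, both barriers taken in electronic energy above the separated molecules at ωB97M-V/def2-TZVP//B3LYP-D3(BJ)/def2-SVP in the gas phase, came out 1.9 kcal/mol too small, which counts as a hit. From one member to the other, the barrier in electronic energy above the separated molecules at ωB97M-V/def2-TZVP//B3LYP-D3(BJ)/def2-SVP in the gas phase of the 3-fluorophenyl member lies 3.9 kcal/mol below that of the trimethylsilyl member.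

Now look at each transition state. The changed group stands on N4. The next bond to ask about is N4-C7. N4-C7 at the transition state of the trimethylsilyl member, 2.11 Å, is shorter than that bond at the transition state of the 3-fluorophenyl member, 2.18 Å. To follow how far a bond has come, note that the bond orders are of Wiberg's kind, in the IAO basis, at B3LYP-D3(BJ)/def2-SVP. The share of its change in bond order that N4-C7 has made at the transition state of the 3-fluorophenyl member, 33%, is smaller than that at the transition state of the trimethylsilyl member, 39%.

Then comes N3-C6, the bond at the free end of the azide. The two members are about the same in the N3-C6 distance and the share of its change in bond order that N3-C6 has made, all at the transition state. Now put the two forming bonds of each member beside each other. N4-C7 at the transition state of the 3-fluorophenyl member, 2.18 Å, is longer than N3-C6, 2.10 Å. N4-C7 at the transition state of the trimethylsilyl member, 2.11 Å, and N3-C6, 2.09 Å, are about the same. As for the position on the path, the transition state is early in both members.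

Where the step ends is the remaining question. The reaction energy in electronic energy between the separate, relaxed molecules of the two sides at ωB97M-V/def2-TZVP//B3LYP-D3(BJ)/def2-SVP in the gas phase for the 3-fluorophenyl member, -32.8 kcal/mol, is lower than that for the trimethylsilyl member, -26.4 kcal/mol.

And the N4-C7 distance at the transition state, how does it go with the barrier?

In this pair the lower barrier in electronic energy above the separated molecules at ωB97M-V/def2-TZVP//B3LYP-D3(BJ)/def2-SVP in the gas phase goes with the longer N4-C7 distance at the transition state.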